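In `C[Si](C)(C)/[CH:8]=[CH:1]\[CH2:3][B:4](C)C>>C[Si](C)(C)[C@@H:8]([B:4](C)C)[CH:1]=[CH2:3]`, the bond to be made joins B4 to C8 and the bond to be broken joins B4 to C3. As drawn, from left to right, this step is a 1,3-borotropic shift of an allylboron compound. The reactant is a neutral open-chain molecule with no ring. Its three-carbon chain runs C8, C1, C3. C8 carries one hydrogen and a trimethylsilyl group, and C1 carries one hydrogen; these two carbons are joined by the double bond of the chain. C3 is a methylene carbon, joined by single bonds to C1 and to boron. The double bond is drawn with the silicon on C8 and C3 on C1 on the same side of it. B4 bears two methyl groups beside C3, so the boron is three-coordinate, with three boron-carbon bonds, and it carries no formal charge. The atom that receives boron, C8, is the silyl-bearing end of the chain, and the atom that gives it up, C3, is the end that bears only hydrogen and boron. Across the three carbons the double bond changes place as well: C1-C8 drops to a single bond and C3-C1 rises to a double bond. C1 stays bonded to both C3 and C8 and keeps its hydrogen, and the two methyl groups stay on B4. No atom enters or leaves, so reactant and product are isomers. In the product, C8 bears hydrogen, silicon, boron and C1, four different substituents, and is a stereocentre, drawn with one defined configuration; C3 is now the terminal methylene of a vinyl group. Barriers from the reactant at its lowest located minimum, in electronic energy, in the gas phase, on geometries optimised at B3LYP-D3(BJ)/def2-SVP. Between M06-2X/def2-TZVP and ωB97M-V/def2-TZVP this step's barrier moves by +1.9 kcal/mol: from 11.1 kcal/mol to 13.0 kcal/mol. Among the 87 steps of its class computed alike the median move is +1.6 kcal/mol; between +1.2 kcal/mol and +1.8 kcal/mol lie eight of ten: this step lies over the upper end of that span. Add the class's median to a barrier at M06-2X/def2-TZVP: in eight of ten or more of these steps the sum lay within 0.4 kcal/mol of the barrier at ωB97M-V/def2-TZVP; on a next step of the class allow for as much. For this step too the sum came within the allowance: 12.7 kcal/mol, 0.3 kcal/mol from its barrier at ωB97M-V/def2-TZVP; the allowance is the longer of the span's two sides, so a step beyond the span's nearer end can still lie within the allowance; taken as it is, the barrier at M06-2X/def2-TZVP misses that at ωB97M-V/def2-TZVP by 1.9 kcal/mol; this step is itself among the 87 steps counted.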